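The forecaster had before it the drawn structures of reactant and product, the list of bonds that change, and the level and medium of the calculation to come; it had no energy, no distance and no bond order. The reactant `Nc1c[n:8][cH:4][n:9][n:5]1` is a six-membered ring holding three nitrogen atoms, with an amino group on the ring carbon next to N5. The product `NC(=C[N+:8]#[CH:4])[N:5]=[N-:9]` is an open chain. Within the ring C4 carries one hydrogen and lies between N8 and N9. In this step C4-N9 breaks, and no new sigma bond appears in the drawing. As drawn, the product bears a formal positive charge on N8 and a formal negative charge on N9, with C4 at one terminus of the chain and N9 at the other.

From these structures the forecaster reasoned that opening a cyclically delocalized ring into a charge-separated chain should be costly. It thought that the amino group would stabilize the ring through donation, and that only a part of this donation would remain in the chain. The forecaster judged that the multiple bond from C4 to N8 and the spreading of negative charge over N9 and N5 would give some compensation, but it expected them to fall short of the loss of cyclic delocalization. A very high barrier was therefore expected. The forecaster argued that so costly a step should have a transition state close to the product, and that the breaking bond should by then be stretched beyond an ordinary single bond.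

What does the calculation show of the geometry? The ring begins with a C4-N9 distance of 1.33 Å at the reactant end of the path, and the saddle point has a C4-N9 distance of 2.61 Å at the transition state. A word on terms is needed here: by bond order is meant the Wiberg bond order in the IAO basis, by charge the IAO charge, at B3LYP-D3(BJ)/def2-SVP. The calculation gives a bond order of 0.19 for C4-N9 at the transition state, and C4-N9 has made 91% of its change in bond order. The two neighbouring bonds come out with a bond order of 2.03 for N8-C4 and a bond order of 2.26 for N9-N5. As for the course of the change, along the path the bonds change in one stage.

The charges on the two separating atoms can be followed as well. The calculation gives C4 with a charge of 0.06 e at the reactant end of the path and N9 with a charge of -0.16 e. At the saddle point it gives C4 with a charge of -0.17 e at the transition state and N9 with a charge of -0.11 e.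

The energies need their convention: what follows is electronic energy at ωB97M-V/def2-TZVP on geometries from B3LYP-D3(BJ)/def2-SVP in the gas phase wherever nothing else is named, with each barrier counted from the minimum at the reactant end of the path. For the ring opening the calculation gives a barrier of 83.7 kcal/mol in electronic energy above the minimum at the reactant end of the path at ωB97M-V/def2-TZVP//B3LYP-D3(BJ)/def2-SVP in the gas phase. For the step as a whole it gives a reaction energy of 79.7 kcal/mol in electronic energy between the minima at the two ends of the path at ωB97M-V/def2-TZVP//B3LYP-D3(BJ)/def2-SVP in the gas phase.

The guesses can now be taken one at a time. On the height of the climb, the blind forecast of 62.0 kcal/mol for the barrier in electronic energy above the minimum at the reactant end of the path at ωB97M-V/def2-TZVP//B3LYP-D3(BJ)/def2-SVP in the gas phase came out 21.7 kcal/mol too low. On the breaking bond, the blind forecast of 2.10 Å for C4-N9 at the transition state came out 0.51 Å too short. On the place of the saddle point along the path, the blind forecast that the transition state would be late holds: this is a late transition state.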